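Which bonds have to be made and broken in `CC(C)C[CH:2]=[CH2:5].C[C:1](=[O:9])[O:4][OH:10]>>CC(C)C[C@H:2]1[CH2:5][O:10]1.C[C:1]([OH:9])=[O:4]`, and what becomes of its barrier when the calculation changes?

Three bonds have to be made, C5-O10, C2-O10 and H10-O9, and two have to be broken, O10-H10 and O10-O4. The step drawn here, read from left to right, is an epoxidation of an alkene by a peracid (the Prilezhaev reaction).

Take the two molecules on the left in turn. The alkene `[CH2:5]=[CH:2]CC(C)C` has its double bond between C2 and C5, at the end of the chain. C5 is a methylene end, bearing two hydrogens. C2 bears one hydrogen and an isobutyl group, a methylene linked to a carbon that carries two methyl groups. The peracid `C[C:1](=[O:9])[O:4][OH:10]` is peracetic acid. Its C1 bears a methyl group, a double bond to O9 and a single bond to O4. O4 is joined to O10, and O10 bears H10, so the chain runs from C1 through O4 and O10 to H10.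

O10 is the atom that passes to the alkene: O10-O4 and O10-H10 break, and C5-O10 and C2-O10 form. H10 ends on O9, where H10-O9 is a new bond. Three further bonds change their order. C5-C2 drops to a single bond, O4-C1 rises to a double bond, and C1-O9 drops to a single bond.

New on the right is the three-membered ring of C2, C5 and O10 in `CC(C)C[C@H:2]1[CH2:5][O:10]1`, with C2 drawn as a stereocentre that bears the isobutyl group and one hydrogen. Beside it stands acetic acid, `CC(=O)O`.

Geometries from B3LYP-D3(BJ)/def2-SVP; on them electronic energies in the gas phase, barriers from the separated molecules. This step's barrier is 13.1 kcal/mol at B3LYP-D3(BJ)/def2-SVP and 13.9 kcal/mol at B3LYP-D3(BJ)/def2-TZVP: it moves by +0.8 kcal/mol. Its class, 149 steps computed alike, has a median of +1.9 kcal/mol for that change, with eight of ten from +0.8 kcal/mol to +3.1 kcal/mol: this step lies at the lower edge of that span. The barrier at B3LYP-D3(BJ)/def2-SVP with the class's median added came within 1.2 kcal/mol of the barrier at B3LYP-D3(BJ)/def2-TZVP in eight of ten or more of these steps: allow for as much on a next step of the class. On this step itself 13.1 kcal/mol with the median added gives 15.0 kcal/mol, 1.1 kcal/mol from the 13.9 kcal/mol at B3LYP-D3(BJ)/def2-TZVP: within that allowance.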